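Student: Which bonds have to be made and broken in `O=C(C(F)(F)F)[C:2]#[N+:1][S-:9].c1coc([CH:4]=[O:8])n1>>O=C(C(F)(F)F)[C:2]1=[N:1][S:9][C@@H:4](c2ncco2)[O:8]1`, and what margin do I keep on a further step of this sort?

Tutor: Two bonds have to be made, C2-O8 and S9-C4, and no bond breaks outright. O8-C4 drops to a single bond, and C2-N1 drops from a triple to a double bond. The step drawn here, read from left to right, is a 1,3-dipolar cycloaddition of a nitrile sulfide to a carbonyl group.

Take the left side one molecule at a time. The nitrile sulfide `O=C([C:2]#[N+:1][S-:9])C(F)(F)F` has C2 triply bonded to N1, which carries a formal positive charge, and N1 singly bonded to S9, which carries a formal negative charge. Besides N1, C2 bears the carbon of a ketone group, and that carbon bears a trifluoromethyl group. The second molecule, `[O:8]=[CH:4]c1ncco1`, is an aldehyde on an oxazole ring. Its aldehyde carbon, C4, holds one hydrogen, the double bond to O8, and the ring carbon between the ring oxygen and the ring nitrogen.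

On the right stands `O=C([C:2]1=[N:1][S:9][C@@H:4](c2ncco2)[O:8]1)C(F)(F)F`, and the formal charges on N1 and S9 are gone. The new ring in this product is five-membered, with two carbons, one nitrogen, one sulfur and one oxygen. In it, C2 carries O8, N1 and the ketone carbon. C4 carries O8, S9, the hydrogen and the oxazole ring, and it is drawn as a stereocentre of defined configuration.

The comparison is of electronic energies in the gas phase; the two levels differ in how the energy is computed, not in the structures: the geometries are those of B3LYP-D3(BJ)/def2-SVP; by reaction energy is meant the difference between the separate, relaxed molecules of the two sides. At B3LYP-D3(BJ)/def2-SVP this step's reaction energy is -32.3 kcal/mol; at ωB97M-V/def2-TZVP it is -43.5 kcal/mol, a shift of -11.2 kcal/mol. In this class, with 63 steps counted, the shift has its median at -8.3 kcal/mol; -10.0 kcal/mol to -6.9 kcal/mol holds eight of ten; this step is among those counted and lies under that span. For a further step of this class, the class's rule gives that step's reaction energy at ωB97M-V/def2-TZVP as the one at B3LYP-D3(BJ)/def2-SVP less 8.3 kcal/mol; 1.7 kcal/mol is the margin (how far that span reaches from its median); such a margin covers the move from one level to the other and says nothing of the error left at the second. For this step the rule yields -32.3 kcal/mol less 8.3 kcal/mol, that is -40.6 kcal/mol; the calculation at ωB97M-V/def2-TZVP has -43.5 kcal/mol; the difference, 2.9 kcal/mol, is outside the margin.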